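How close can someone come to this transition state with nothing but the drawn structures in hand?

Begin with what the forecaster could see, and what it could not. It had the structures, the bonds that change, the level and the medium, and it had no number of the calculation. Here is the step as it was given: `COC[N:7]=[N+:6]=[N-:1].COC(=O)C[C:2](C)=[CH2:3]>>COC[N:7]1[N:6]=[N:1][CH2:3][C@@:2]1(C)CC(=O)OC`. The step drawn here, read from left to right, is a 1,3-dipolar cycloaddition of an azide to an alkene. Partner A is `COC[N:7]=[N+:6]=[N-:1]`, which bears N1, N6 and N7, and partner B is `[CH2:3]=[C:2](C)CC(=O)OC`, which bears C2 and C3.

Read the drawing with me. C2 carries a methyl group and a methylene that leads on to the ester group, while C3 is a bare terminal carbon. N7 carries the methoxymethyl group and N1 is the terminal nitrogen. Two new bonds form, N7-C2 and N1-C3, and a five-membered ring closes.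

Now follow the forecaster. It reasoned that the pairing of N1 with the bare C3 would be the natural one. The forecaster expected N7-C2 to stay the longer contact at the transition state, since that bond would have to bring two substituted centres together.

The energy was the next question. The forecaster reasoned that an azide and an alkene without a strong acceptor should react slowly. It expected little help from the ester group, since a methylene would insulate it. It also expected the alkyl groups on C2 to add cost for small electronic gain. The forecaster assumed a start from the complex of the two partners, and it reasoned that the binding in that complex would have to be given up.

Last came the look of the transition state. The forecaster pictured both forming bonds as still long and the azide as only partly bent. It concluded that the saddle point would sit midway along the path.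

Now the calculation, one item at a time. Take the contact between N7 and C2. The optimised saddle point has N7-C2 at 2.21 Å at the transition state. The forecast of 2.38 Å for N7-C2 was 0.17 Å too long. At the other end of the azide, the computed structure shows N1-C3 at 2.14 Å. The forecast of 2.15 Å for N1-C3 was 0.01 Å too long, which counts as a hit. For comparison, the product end of the path has N7-C2 at 1.48 Å at the product end of the path and N1-C3 at 1.48 Å.

The energies come next. Energies are given in electronic energy with zero-point energy at M06-2X/def2-TZVP//B3LYP-D3(BJ)/def2-SVP in the gas phase and a barrier is counted from the complex of the two partners, unless something else is named. The climb to the saddle point comes out as a barrier of 26.2 kcal/mol above the complex of the two partners, in electronic energy with zero-point energy at M06-2X/def2-TZVP//B3LYP-D3(BJ)/def2-SVP in the gas phase. The blind forecast of 23.0 kcal/mol for the barrier in electronic energy with zero-point energy above the complex of the two partners at M06-2X/def2-TZVP//B3LYP-D3(BJ)/def2-SVP in the gas phase was 3.2 kcal/mol too low. The path runs in one stage. Over the step as a whole, the calculation arrives at a reaction energy that comes to -22.4 kcal/mol between the minima at the two ends of the path, in electronic energy with zero-point energy at M06-2X/def2-TZVP//B3LYP-D3(BJ)/def2-SVP in the gas phase.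

Now to the electrons and the bonds. The bond orders are of Wiberg's kind, in the IAO basis and the charges are IAO charges, at B3LYP-D3(BJ)/def2-SVP. Which orbital pair lies closer in energy? The gap from the HOMO of partner A to the LUMO of partner B at B3LYP-D3(BJ)/def2-SVP, 7.5 eV, is larger than the gap from the HOMO of partner B to the LUMO of partner A at B3LYP-D3(BJ)/def2-SVP, 5.8 eV. As for charge, partner A has taken up 0.09 e of charge at the transition state, and partner B has given up 0.09 e of charge at the transition state.

How far have the bonds come at the saddle point? The two new contacts carry an N7-C2 bond order of 0.27 at the transition state and an N1-C3 bond order of 0.36. Inside the two partners, the calculation has an N7-N6 bond order of 1.42, a C2-C3 bond order of 1.53 and an N6-N1 bond order of 2.08. On the scale of the whole path, N7-C2 has made 29% of its change in bond order, and N1-C3 has made 36% of its change in bond order. On average the two forming bonds stand at 33% of their change in bond order, with a synchronicity of 0.88 at the transition state. The blind forecast that the transition state would be central does not hold: the saddle point is early.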